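`COc1cccc([C:6]2=[CH:9][C@@H:1](C)[O:2][C:8](=O)[CH2:5]2)c1`

What exactly happens to this ring when it gives off carbon dioxide, and how high is the climb?

Let us start with what the drawing shows. The ring has six atoms: C6, C9, C1, O2, C8 and C5. C6 carries an aryl group, a phenyl ring with a methoxy group in the meta position, and it is joined by a double bond to C9, which carries one hydrogen. C1, the neighbour of C9, bears a methyl group and one hydrogen, and it is bonded to the ring oxygen O2. O2 is joined to C8, the carbonyl carbon, which holds another oxygen by a double bond. C8 is bonded to C5, a methylene group, and C5 is bonded to C6, which completes the ring.

The step as drawn is `COc1cccc([C:6]2=[CH:9][C@@H:1](C)[O:2][C:8](=O)[CH2:5]2)c1>>COc1cccc([C:6](/[CH:9]=[CH:1]\C)=[CH2:5])c1.O=[C:8]=[O:2]`.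

The step drawn here, read from left to right, is a retro-hetero-Diels-Alder loss of carbon dioxide from a 3,6-dihydro-2-pyranone to a diene.

Read the two sides against each other. C8, O2 and the carbonyl oxygen leave as carbon dioxide, and the other four ring atoms remain as a chain of C5, C6, C9 and C1. Two bonds break: C5-C8 and C1-O2. O2-C8 rises to a double bond. C5-C6 rises to a double bond, C9-C1 does too, and C6-C9 drops to a single bond. On the right-hand side, C6 still bears the aryl group and C1 still bears the methyl group. No two atoms become bonded that were apart in the ring.

That leaves three things open. Where along the path does the transition state lie? How high is it? And do C1-O2 and C5-C8 break together, or one after the other?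

To follow the two breaking bonds we need lengths and bond orders, and the charges are IAO charges and the bond orders are of Wiberg's kind, in the IAO basis. For the energies, barriers are counted from the minimum at the reactant end of the path; unless something else is named they are given in electronic energy, in the gas phase, at B3LYP-D3(BJ)/def2-SVP.

Now walk along the path from the reactant end. Keep your eye on C5-C8, the bond from the methylene group to the carbonyl carbon, and on C1-O2, the bond from the methyl-bearing carbon to the ring oxygen. Those two are the bonds to watch at our opening point. 3% into the stretch of the path in which the bonds change, the electronic energy at B3LYP-D3(BJ)/def2-SVP in the gas phase stands at 13.5 kcal/mol above the minimum at the reactant end of the path; C5-C8 is 1.52 Å long (bond order 0.94), C1-O2 is 1.62 Å long (0.82).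

Next comes the top of the climb, the place to settle the questions of position and height. The transition state comes at 53% of the stretch of the path in which the bonds change, and judged by how far the bond changes have come, the transition state is central. For the height of this saddle point the calculation gives a barrier of 39.4 kcal/mol in electronic energy above the minimum at the reactant end of the path at B3LYP-D3(BJ)/def2-SVP in the gas phase. Beside it stands a barrier of 46.0 kcal/mol in electronic energy above the minimum at the reactant end of the path at ωB97M-V/def2-TZVP//B3LYP-D3(BJ)/def2-SVP in the gas phase.

Now the third question, on the two ring bonds that break. Along the path the bonds change in one stage, and along the path C5-C8 lags behind C1-O2. Where does each of them reach the middle of its change? C1-O2 is half changed at 37% of the stretch of the path in which the bonds change, and C5-C8 is half changed at 66% of that stretch.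

Stay with the same two bonds once more, now close to the far edge of the stretch, and look at what still links the carbon dioxide unit to the chain of four carbons. 99% into the stretch of the path in which the bonds change, the electronic energy at B3LYP-D3(BJ)/def2-SVP in the gas phase stands at 18.3 kcal/mol above the minimum at the reactant end of the path; C5-C8 is 2.33 Å long (bond order 0.09), C1-O2 is 2.63 Å long (0.01). At 99% of that stretch the path is not yet at its end: the energy there lies 16.8 kcal/mol above the minimum at the product end of the path. Last comes a reaction energy in electronic energy between the minima at the two ends of the path at B3LYP-D3(BJ)/def2-SVP in the gas phase that comes to 1.5 kcal/mol.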